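How far along its path does the saddle point of this step lie, and where does that stand among steps of its own class?

Let us start with the groups that sit on the reacting atoms in the reaction as drawn: `CCC/[C:6](C)=[S+:2]/[O-:7].C1COC([C:1]#[CH:5])O1>>CCC[C@:6]1(C)[S:2][O:7][C:1](C2OCCO2)=[CH:5]1`. As drawn, from left to right, this step is a 1,3-dipolar cycloaddition of a sulfine (a thiocarbonyl oxide) to an alkyne.

Take the sulfine `CCC/[C:6](C)=[S+:2]/[O-:7]`. C6 is doubly bonded to S2, and S2 carries O7. As drawn, S2 bears a formal positive charge and O7 a formal negative charge. C6 carries two alkyl groups, a methyl group and an unbranched propyl group, and it bears no hydrogen.

Now take the alkyne `[CH:5]#[C:1]C1OCCO1`. It is a terminal alkyne: C5 carries a hydrogen, and C1 carries a cyclic acetal group. That group is a ring of five atoms, three carbons and two oxygens. It is attached through the carbon that stands between its two oxygens, and that carbon also bears a hydrogen. The remaining two ring carbons form a plain two-carbon bridge between the oxygens.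

Next, follow the atoms into the product `CCC[C@@:6]1(C)[CH:5]=[C:1](C2OCCO2)[O:7][S:2]1`. Two bonds form. C6-C5 is a new bond from the carbon of the sulfine to the terminal carbon of the alkyne. O7-C1 is a new bond from the oxygen of the sulfine to the alkyne carbon that bears the acetal group.

Two drawn bonds change as well. C6-S2 drops to a single bond, and C5-C1 drops to a double bond. S2-O7 is drawn as a single bond on both sides of the arrow. The formal charges on S2 and O7 are absent from the product as drawn.

Read the product around its ring: C6 is bonded to S2, S2 to O7, O7 to C1, C1 to C5, and C5 back to C6. C6 still carries its methyl and propyl groups, and with S2 and C5 it now holds four different groups, so it is a stereocentre. C1 still carries the acetal group, and C5 still carries its hydrogen.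

At the saddle point, the reacting atoms C6, S2, O7, C1 and C5 form a ring of five atoms.

How far a bond has come means the share that it has made of its change in Wiberg bond order between the path's two ends; energies are electronic, at B3LYP-D3(BJ)/def2-SVP, in the gas phase, counted from the complex of the two partners. The step has a barrier of 21.5 kcal/mol and a reaction energy of -53.9 kcal/mol. At the saddle point C6-C5 measures 2.21 Å (bond order 0.34) and O7-C1 measures 2.19 Å (bond order 0.27). The 405 steps of its class, computed alike, have a median of 30% for how far the two forming bonds have come at the saddle point, and eight of ten lie between 28% and 31%; here it is 29% on the mean: this step lies at the lower edge of that span, within a point of its end. Of these steps the half with a reaction energy of -57.5 kcal/mol or under has its saddle points at a median of 29%, the other half at 30%: within a point of each other: in this class the two halves do not part; this step is of the less downhill half. Three classes computed alike, in the order of their median reaction energies, each with that median and with the median of how far the bonds have come at its saddle points: this step's class, 405 steps: -57.5 kcal/mol, 30%; a hetero-Diels-Alder reaction of a diene with a heterodienophile, 614 steps: -15.4 kcal/mol, 43%; a loss of dinitrogen from a 2,5-disubstituted tetrazole to a nitrile imine, 74 steps: +20.4 kcal/mol, 68%. Within 2 points of the median of this step's class: there lie eight of ten or more of its steps, and so much a next step of the class has to allow for. Oxidised sulfur needs a larger basis than def2-SVP. On the same geometries the more reliable ωB97M-V/def2-TZVP gives this step a barrier of 27.0 kcal/mol and a reaction energy of -45.6 kcal/mol. At ωB97M-V/def2-TZVP the median reaction energy for this step's class would be about -50 kcal/mol in place of -57.5 kcal/mol.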